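`[BH3-:1][NH3+:4].CC(C)CC[CH:9]=[O:6]`

Boron atom B1 of `[BH3-:1][NH3+:4]` carries three hydrogens, H1 among them, and is bonded to N4. N4 carries three hydrogens of its own, H4 among them. As drawn, B1 bears a formal negative charge and N4 a formal positive charge, and apart from these hydrogens each of the two atoms has the other as its sole neighbour. The second molecule, `CC(C)CC[CH:9]=[O:6]`, is an aldehyde. Its carbonyl carbon C9 bears one hydrogen, the double bond to O6 and an unbranched stretch of two methylene groups, which ends at a carbon bearing two methyl groups and one hydrogen. The neighbour of C9 in the chain is a methylene carbon with no branch on it, and the branch point stands three bonds away from C9. O6 is bonded to C9 alone and carries no formal charge.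

The labelled reaction is `[BH3-:1][NH3+:4].CC(C)CC[CH:9]=[O:6]>>[BH2:1][NH2:4].CC(C)CC[CH2:9][OH:6]`.

The step drawn here, read from left to right, is a transfer of two hydrogens from an amine borane to a carbonyl group.

Four bonds to hydrogen change in this step. H4 moves from nitrogen to oxygen: H4-N4 breaks and H4-O6 forms. H1 moves from boron to carbon: B1-H1 breaks and H1-C9 forms. Two bonds form and two break, and both moving hydrogens end on the atoms of the carbonyl group, the one from nitrogen on oxygen and the one from boron on carbon. C9-O6 drops to a single bond. In the product `CC(C)CC[CH2:9][OH:6]`, C9 carries two hydrogens, the former H1 and the one it had from the start, and O6 carries the former H4 as a hydroxyl group, which makes this molecule a primary alcohol on the carbon skeleton of the aldehyde. In the other product, `[BH2:1][NH2:4]`, B1 and N4 stay bonded to each other, each with two hydrogens and neither with a formal charge. The chain, its two methyl groups and the two remaining hydrogens on each of B1 and N4 are the same on both sides of the arrow.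

At B3LYP-D3(BJ)/def2-SVP in the gas phase: electronic energies, counted from the complex of the two partners; a bond's progress is the share made of its change in Wiberg bond order between the path's two ends. The step has a barrier of 12.1 kcal/mol and a reaction energy of -13.2 kcal/mol. The saddle point in numbers: H4-O6 1.33 Å (bond order 0.32), H1-C9 1.42 Å (bond order 0.40), H4-N4 1.17 Å (bond order 0.58) and B1-H1 1.36 Å (bond order 0.54). On the mean the four forming and breaking bonds have come 37% of their way at the saddle point; the 97 steps of its class computed alike show a median of 38%, eight of ten between 35% and 41%: this step lies inside that span. Of these steps the half with a reaction energy of -15.3 kcal/mol or under has its saddle points at a median of 38%, the other half at 39%: within a point of each other: in this class the two halves do not part; this step is of the less downhill half. Three classes computed alike, in the order of their median reaction energies, each with that median and with the median of how far the bonds have come at its saddle points: a 1,3-dipolar cycloaddition of a nitrile ylide to an alkene, 166 steps: -61.9 kcal/mol, 23%; this step's class, 97 steps: -15.3 kcal/mol, 38%; an electrocyclic ring opening of a cyclobutenone to a vinylketene, 632 steps: -1.5 kcal/mol, 59%. On a next step of this step's class allow for 3 points to either side of the class's median: eight of ten or more of its steps lie within that. At the more reliable ωB97M-V/def2-TZVP the median reaction energy for the 1,3-dipolar cycloaddition of a nitrile ylide to an alkene would be about -70 kcal/mol in place of -61.9 kcal/mol.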